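`CC(C)(C)C1([S@@H+:3][SiH2-:6])CC1>>CC(C)(C)C1([S:3][SiH3:6])CC1`

`Fc1ccccc1C1([S@H+:3][SiH2-:6])CC1>>Fc1ccccc1C1([S:3][SiH3:6])CC1`

As drawn, from left to right, either reaction is a shift of a hydrogen from sulfur to silicon in the Lewis adduct of a silylene with a single thiol molecule, the second half of the insertion into the S-H bond, computed in the gas phase.

The single change between the two structures is one group on a cyclopropane ring: a tert-butyl group in the tert-butyl member, a 2-fluorophenyl group in the 2-fluorophenyl member. The tert-butyl group is a central carbon bearing three methyl groups. The 2-fluorophenyl group is a benzene ring with fluorine on the carbon next to the one attached to the cyclopropane ring. Each reactant is built on a three-membered carbon ring. One ring carbon bears two substituents, the changed group and the sulfur atom S3, and the other two ring carbons are methylene units. S3 carries H3 and the silicon atom Si6 and has a formal positive charge; Si6 carries two further hydrogens and a formal negative charge. In both members the Si6-H3 bond forms and the S3-H3 bond breaks. The changed group is attached to neither S3 nor Si6: it sits on the ring carbon next to S3, and that ring carbon neither makes nor breaks a bond as drawn. In the neutral products, S3 links the ring carbon to Si6, which bears three hydrogens, the former H3 among them.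

Both levels use one set of geometries, optimised at B3LYP-D3(BJ)/def2-SVP; the two barriers have the same kind of zero: the reactant at its lowest located minimum; a gap is called only where it is larger than 1.0 kcal/mol; the barriers are given in electronic energy, in the gas phase.

At B3LYP-D3(BJ)/def2-SVP the barrier is 17.5 kcal/mol for the tert-butyl member and 16.3 kcal/mol for the 2-fluorophenyl member; the gap is 1.2 kcal/mol, and the lower barrier is the 2-fluorophenyl member's.

The barriers at B3LYP-D3(BJ)/def2-TZVP are 19.0 kcal/mol for the tert-butyl member and 18.1 kcal/mol for the 2-fluorophenyl member; at 0.9 kcal/mol apart the two are too close to call.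

The barriers move by +1.5 kcal/mol for the tert-butyl member and by +1.8 kcal/mol for the 2-fluorophenyl member between B3LYP-D3(BJ)/def2-SVP and B3LYP-D3(BJ)/def2-TZVP: the gap (the 2-fluorophenyl member's barrier less the tert-butyl member's) goes from -1.2 kcal/mol to -0.9 kcal/mol and so moves by 0.3 kcal/mol.

Among 123 counted pairs that 117 reactions of the class form, by size, the median move is 1.3 kcal/mol for a barrier and 0.2 kcal/mol for a gap, and eight gaps of ten move by 0.4 kcal/mol or less; of the 50 pairs with a called gap at B3LYP-D3(BJ)/def2-SVP the order is the same at B3LYP-D3(BJ)/def2-TZVP for 41, the other way round for none and too close to call for 9; the class's count takes in this pair too.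

With a further pair of the class in view, the gap at B3LYP-D3(BJ)/def2-TZVP is estimated as the gap at B3LYP-D3(BJ)/def2-SVP, plus or minus 0.4 kcal/mol in eight cases of ten; against a gap's 0.2 kcal/mol, a barrier's own median move is 1.3 kcal/mol: twice as much or more; these numbers are on the change of level alone, not on how true either level is.

For this pair the gap's move is 0.3 kcal/mol: within the 0.4 kcal/mol that covers eight cases of ten; and the order that is called at B3LYP-D3(BJ)/def2-SVP cannot be called at B3LYP-D3(BJ)/def2-TZVP.

How often such an estimate holds was counted on some computed cases of the class; for further cases it may hold less often.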